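`C[S@@:9](=O)[O:3][CH2:8][C:6](c1cccc(F)c1)=[CH2:1]`

We need C1-S9 made and C8-O3 broken in `C[S@@:9](=O)[O:3][CH2:8][C:6](c1cccc(F)c1)=[CH2:1]>>C[S@:9](=O)([CH2:1][C:6](c1cccc(F)c1)=[CH2:8])=[O:3]`. The step drawn here, read from left to right, is a [2,3] rearrangement of an allyl sulfinate to an allyl sulfone. Let us read the drawing with care. C8 is a methylene joined to O3, and O3 is joined to S9, which also carries a methyl group and a second oxygen. C6 bears the fluorophenyl ring and is bonded to C8 and to the terminal methylene C1. In the drawn product, C1-C6 drops to a single bond, C6-C8 rises to a double bond and O3-S9 rises to a double bond. At the transition state the reacting atoms form a ring of five atoms.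

So we have questions for the board. Does the path stop at an intermediate? Which of the two bonds moves first? How far has each come at the saddle point? The path runs in one stage. As for the sequence, along the path C8-O3 changes before C1-S9. The saddle point has C1-S9 at 2.54 Å and C8-O3 at 2.06 Å at the transition state. For comparison we note C8-O3 at 1.44 Å at the reactant end of the path and C1-S9 at 1.83 Å at the product end of the path.

How much of each change in bonding is done there? Bond orders are Wiberg bond orders in the IAO basis and charges are IAO charges, at B3LYP-D3(BJ)/def2-SVP. C8-O3 has covered 61% of the way to its product bond order at the transition state, and C1-S9 has covered 29% of the way to its product bond order. On average the two forming and breaking bonds stand at 45% of their change in bond order, and we read a synchronicity of 0.65 at the transition state. Where does that place the saddle point between the two ends? This is a central transition state.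

Which atoms take up charge as C8-O3 stretches? For the oxygen we set a charge of -0.57 e on O3 at the reactant end of the path beside a charge of -0.75 e on O3 at the transition state. For the sulfur we set a charge of 1.23 e on S9 at the reactant end of the path beside a charge of 1.44 e on S9 at the transition state.

Now, how high is the climb? What follows is free energy (low modes after Grimme, 1 M) at ωB97M-V/def2-TZVP on geometries from B3LYP-D3(BJ)/def2-SVP in the gas phase wherever nothing else is named, with each barrier counted from the minimum at the reactant end of the path. The calculation gives a 35.2 kcal/mol barrier at ωB97M-V/def2-TZVP//B3LYP-D3(BJ)/def2-SVP in the gas phase, in free energy (low modes after Grimme, 1 M), above the minimum at the reactant end of the path. And where does the step end? It ends at a -10.6 kcal/mol reaction energy at ωB97M-V/def2-TZVP//B3LYP-D3(BJ)/def2-SVP in the gas phase, in free energy (low modes after Grimme, 1 M), between the minima at the two ends of the path.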